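Notes to self. What the forecaster could see: the structures, the bonds that change, the level, the medium and what was asked. What it could not see: any number of the calculation.

The reaction as drawn: `c1(/C=N/[C@@H]2NN([c:7]3cc(c[cH:2][cH:4]3)C(F)(F)F)CC2)ccc(cc1)Br.[CH3:6]>>c1cc(ccc1/C=N/[C@@H]1NN(CC1)[C:7]1=CC(C(F)(F)F)=C[CH:2][C@H:4]1[CH3:6])Br`. What happens here is an attack of a small carbon radical on a carbon of a six-membered aromatic ring.

Reading the drawing: C6 is the methyl carbon, and C2 and C7 are the ring neighbours of C4. C7 carries a nitrogen of a five-membered ring, and the trifluoromethyl group sits on the ring carbon para to C4. In the product C4 holds the methyl group and a hydrogen, C2-C4 and C4-C7 are drawn as single bonds, and the unpaired electron is drawn on C2.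

The forecaster reasoned that the addition would cost the ring its aromatic stabilisation. It thought that the new bond would repay this only partly at the saddle point. The forecaster expected a step that releases energy overall, with an early, reactant-like transition state. The methyl radical was thought to be small, reactive and nearly neutral in polarity. The forecaster reasoned that the unpaired electron would spread over C2, C7 and the carbon bearing the trifluoromethyl group. The nitrogen on C7 should stabilise that spin, and the trifluoromethyl group should help slightly. The forecaster judged that an early transition state would feel only a fraction of this, so the barrier should lie a little below that of plain benzene. The forecaster assumed a customary forming-bond length for this kind of transition state, and it expected the favourable site to keep that length on the early side.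

Both geometries and energies were computed with OrbMol v2 (a neural network potential). Numbers mean gas-phase electronic energy, counted from the isolated molecules.

The balance of the step is a reaction energy of -19.7 kcal/mol between the isolated, relaxed molecules of the two sides. The computation finds a barrier that comes to 6.6 kcal/mol. The blind guess of 7.0 kcal/mol for the barrier ended up 0.4 kcal/mol too high. The path began from one initial conformer.

Now the geometry. The ring bonds at C4 come in with a C2-C4 separation of 1.38 Å at the path's reactant end and a C4-C7 distance of 1.40 Å at the reactant end. On the other side stand a C2-C4 distance of 1.50 Å at the product end of the path, a C4-C7 distance of 1.51 Å in the path's last minimum and a C4-C6 distance of 1.55 Å in the path's last minimum. Between these two pictures stand a C2-C4 distance of 1.41 Å in the transition state, a C4-C7 distance of 1.42 Å in the transition state and a C4-C6 distance of 2.21 Å at the saddle point. The guess of 2.29 Å for C4-C6 was 0.08 Å too long. The potential was built to copy ωB97M-V in def2-TZVPD. To agree with DFT on like steps, the energy of the separated reactants was raised by four tenths of a kcal/mol.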